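A ring of five reacting atoms carries the bond changes at the saddle point of the step `Cl[C:1]#[N+:8][N-:3]c1ccccc1.C[C:2]#[C:9]C=O>>C[c:2]1[c:1](Cl)[n:8][n:3](-c2ccccc2)[c:9]1C=O`. Its members are C1, N8, N3, C9 and C2. One reactant, `Cl[C:1]#[N+:8][N-:3]c1ccccc1`, supplies three of them. It is a nitrile imine: C1 bears the chlorine and is joined by a triple bond to N8, N8 carries a formal positive charge, and N3 carries a formal negative charge and the phenyl group. The other reactant, `C[C:2]#[C:9]C=O`, supplies the remaining two. It is an alkyne whose triple bond joins C2, which bears the methyl group, to C9, which bears the aldehyde group. The chain of C1, N8 and N3 has C1 and N3 as its ends, and the alkyne has C2 and C9 as its ends, so two new bonds between these ends close a ring. The product, `C[c:2]1[c:1](Cl)[n:8][n:3](-c2ccccc2)[c:9]1C=O`, shows which end meets which. C1-C2 is a new bond between the chlorine-bearing carbon and the methyl-bearing carbon, and N3-C9 is a new bond between the phenyl-bearing nitrogen and the aldehyde-bearing carbon. C1 has two neighbours in the reactant, the chlorine and N8, and a third, C2, in the product. N3 likewise has N8 and the phenyl ring as neighbours, and C9 as its third. The product is a pyrazole, a five-membered ring with the two nitrogens N8 and N3 adjacent and the three carbons C1, C2 and C9. Chlorine and methyl stand on neighbouring ring carbons, and phenyl and aldehyde stand on the neighbouring ring atoms N3 and C9. C1-N8 and C2-C9, triple bonds as drawn in the reactants, are ring bonds of the pyrazole, which is drawn with formal charges on none of its atoms. Every atom of both reactants is present in the product, and the carbon-chlorine bond, the methyl group, the aldehyde group and the phenyl ring pass through as drawn.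

No structure was relaxed in a solvent: each number there rests on single points at the gas-phase geometries and is set against the gas phase; energies are electronic, at B3LYP-D3(BJ)/def2-SVP, the barrier counted from the complex of the two partners; 0.5 kcal/mol or less counts as about the same. For this step the calculation gives a barrier of 4.2 kcal/mol in the gas phase. In the conductor-like model acetonitrile lowers the barrier by 0.5 kcal/mol and toluene lowers it by 0.2 kcal/mol: both count as about the same as in the gas phase. In SMD acetonitrile leaves the barrier unchanged to the tenth of a kcal/mol and toluene raises it by 0.3 kcal/mol: both count as about the same as in the gas phase. The conductor-like model and SMD lie within 0.5 kcal/mol of each other in the barrier, for each solvent. By charge is meant the IAO charge. The labelled atoms are C1, N8 and N3 of the nitrile imine and C2 and C9 of the alkyne, and at them C1-C2 and N3-C9 form while C1-N8, N8-N3 and C2-C9 change in order. The labelled atoms bear 0.18 e less charge, whatever its sign, at the transition state than at the reactant end of the path. Of every 100 steps computed alike whose labelled atoms bear over 0.10 e less charge, signs aside, at the transition state, acetonitrile in the conductor-like model lowers the barrier in 31, leaves it about the same in 38 and raises it in 31: this step is one of the 38 with about the same barrier; in SMD acetonitrile leaves this step's barrier about the same.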